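Bonds to make and break, by atom label, in this step: `CC[C:7](C)=[N+:9]=[N-:4].C[C:2]#[CH:8]>>CC[C@@:7]1(C)[N:9]=[N:4][C:2](C)=[CH:8]1`. The step drawn here, read from left to right, is a 1,3-dipolar cycloaddition of a diazo compound to an alkyne. New on the product side are C7-C8 and N4-C2. No pair of atoms comes apart as drawn: C7-N9 drops to a single bond, and the triple bond C8-C2 drops to a double bond. On the left stands the diazo compound. Its C7 carries a methyl and an ethyl group, N9 has the formal plus charge and the end nitrogen N4 has the formal minus charge. Its partner is propyne, with the methyl group on C2 and one hydrogen on the terminal carbon C8. Note the orientation: the hydrogen-bearing alkyne carbon goes to C7, and the methyl-bearing one goes to N4. On the right stands a single neutral molecule, a five-membered ring of three carbons and two nitrogens. N9 and N4 have no formal charge there, and C7 is a stereocentre, drawn as one configuration. Geometries, harmonic frequencies and energies are all computed at B3LYP-D3(BJ)/def2-SVP in the gas phase; the class is one in which two molecules become one; both reaction energies are taken between the separate, relaxed molecules of the two sides, the reactant side's energy being taken off the product side's; free energies are for ideal gases at 298.15 K, each species at 1 atm. In electronic energy the reaction energy is -56.3 kcal/mol, in free energy -38.4 kcal/mol: this step's correction comes to +17.9 kcal/mol. +14.6 kcal/mol is the entropy term by itself: two freely moving molecules have become one, which trades translation and rotation for vibration; the rest of the correction, +3.3 kcal/mol, is zero-point energy and thermal enthalpy. Over 22,021 computed steps of every class in which two molecules become one (up to 28 non-hydrogen atoms), around a median of +18.1 kcal/mol, four in five of the corrections lie from +16.1 kcal/mol to +19.7 kcal/mol; a step of an unknown class can go by this: add 18.1 kcal/mol to its electronic reaction energy, give or take 2.0 kcal/mol. That count is mostly of cycloadditions, though, and a whole class of any kind can lie outside its margin, often at about 15 kcal/mol. The 479 steps counted for this class have their median correction at +17.6 kcal/mol, and four in five of the corrections lie between +15.8 kcal/mol and +19.3 kcal/mol; the step told here stands inside that range. The finer rule puts the reaction energy in free energy of a further step of the class at its electronic reaction energy plus 17.6 kcal/mol, margin 1.8 kcal/mol (how far that range reaches from its median); both margins are on the correction between the two kinds of energy, neither on the level's own error. Here the rule by the count of molecules yields -38.2 kcal/mol and the calculation -38.4 kcal/mol: a gap of 0.2 kcal/mol, inside that rule's margin of 2.0 kcal/mol. By the class's median, -56.3 kcal/mol plus 17.6 kcal/mol, the estimate for this step is -38.7 kcal/mol: a gap of 0.3 kcal/mol to the computed -38.4 kcal/mol, inside the class's margin of 1.8 kcal/mol; the nearer estimate is the coarser one.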